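`CC(C)(C)C[C:5]1([Cl:1])[N:4]=[N:9]1>>CC(C)(C)C[C:5][Cl:1].[N:4]#[N:9]`

`FC(F)(F)C[C:5]1([Cl:1])[N:4]=[N:9]1>>FC(F)(F)C[C:5][Cl:1].[N:4]#[N:9]`

The pair shown is made of two reactions of a single class: from left to right as drawn, a loss of dinitrogen from a diazirine to a carbene each time.

Same in both reactions: the left-hand side is one molecule with a three-membered ring of C5, N4 and N9, with chlorine Cl1 on C5 and a methylene carbon as the other substituent on C5. The right-hand side is two molecules: dinitrogen, made of N4 and N9, and the carbene, where C5 bears just Cl1 and the methylene carbon. C5-N4 and C5-N9 break; those two bonds are gone. No new pair of atoms gets bonded, but N4-N9, drawn double in the ring, is drawn triple in dinitrogen. The one changed group hangs on the methylene carbon: tert-butyl in the tert-butyl member, trifluoromethyl in the trifluoromethyl member. That carbon is bonded to C5, which puts the group one atom further off than a neighbour of C5, on both sides of each reaction, and on the right-hand side it belongs to the carbene.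

The four reaction energies are electronic energies, computed at B3LYP-D3(BJ)/def2-SVP; a reaction energy is, for both members, the difference between the separate, relaxed molecules of the two sides, left-hand side subtracted from right-hand side; structures are not part of the comparison: reactants and products are the gas-phase ones in both media; reaction energies are ranked with their signs, the more negative being the lower, and not ranked at 1.0 kcal/mol or less apart.

For the reaction energy in the gas phase the calculation returns 13.7 kcal/mol for the tert-butyl member and 15.6 kcal/mol for the trifluoromethyl member; the two differ by 1.9 kcal/mol, with the tert-butyl member the lower.

The tert-butyl member's reaction energy in a conductor-like polarizable continuum model of toluene amounts to 12.8 kcal/mol, the trifluoromethyl member's to 14.7 kcal/mol: a difference of 1.9 kcal/mol, and the tert-butyl member lies lower.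

The difference, the trifluoromethyl member's reaction energy less the tert-butyl member's, is what a formal exchange would cost or give: the trifluoromethyl member's reaction forwards together with the tert-butyl member's backwards.

The tert-butyl member's reaction energy shifts by -0.9 kcal/mol between the gas phase and the conductor-like model of toluene; the trifluoromethyl member's shifts by -0.9 kcal/mol; the difference is +1.9 kcal/mol both times: unchanged to the tenth.

From 57 reactions of this class 75 pairs were formed and counted: this change of medium shifts a reaction energy by 0.9 kcal/mol and the difference within a pair by 0.1 kcal/mol, median sizes; in eight pairs out of ten the difference changes by at most 0.3 kcal/mol; a lower member is named in the gas phase in 55 pairs; in the conductor-like model of toluene that member stays lower in 54, gives way in none, and the call is too close in 1; that count includes this pair.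

In the case of one more pair from this class, estimate the difference in the conductor-like model of toluene by the one in the gas phase; eight times out of ten the two lie within 0.3 kcal/mol; of the 55 ranked pairs the ranking survives in 54; single reaction energies are shifted at least twice as much, 0.9 kcal/mol against 0.1 kcal/mol in the median; the counts compare one setting with the other and give no verdict on the continuum model.

In this pair the difference is the same to the tenth at both settings, within the rule's 0.3 kcal/mol; in the gas phase as in the conductor-like model of toluene, the lower reaction energy belongs to the tert-butyl member.

How often such an estimate holds was counted on some computed cases of the class; for further cases it may hold less often.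

The gas-phase reaction energies are better taken from ωB97M-V/def2-TZVP, which on the same geometries gives +6.7 kcal/mol for the tert-butyl member and +9.2 kcal/mol for the trifluoromethyl member.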